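In the reaction `C[c:8]1o[n:5][c:6](N)[c:4]1C>>C[C@:8]12O[N:5]1[C:6](N)=[C:4]2C`, a methyl group sits on C8, a second methyl group sits on C4 and an amino group sits on C6, while N5 carries no group outside the ring. In this step, as in every member of its class, a carbon-nitrogen bond forms, an aromatic carbon-carbon bond becomes a double bond, an aromatic carbon-carbon bond becomes a single bond, an aromatic carbon-nitrogen bond becomes a single bond, an aromatic carbon-oxygen bond becomes a single bond and an aromatic nitrogen-oxygen bond becomes a single bond; the members are steps that start from one molecule, all from two public data sets and recomputed here. For the class it counts which bonds change and which of them share an atom, nothing else in the molecule; no member has more than 10 non-hydrogen atoms. The reactant is an isoxazole, a neutral five-membered ring in which the ring oxygen is bonded to C8 and to N5, N5 to C6, C6 to C4, and C4 to C8. C8 and N5 share the ring oxygen as a neighbour and have no bond to each other. The new bond runs across the ring between these two atoms: C8-N5 forms. C8-C4 drops to a single bond, C6-N5 drops to a single bond, and C6-C4 rises to a double bond. The product, `C[C:4]1=[C:6](N)[N:5]2O[C@:8]12C`, is a bicycle in which the C8-N5 bond is shared by a new three-membered ring, made up of C8, the oxygen and N5, and a new four-membered ring, made up of C8, N5, C6 and C4. C8 is now a stereocentre with four single bonds, to its methyl group, the oxygen, N5 and C4. N5 bears three single bonds, to the oxygen, C8 and C6. The double bond joins C6, with its amino group, to C4, with its methyl group. The two barriers are taken from the minimum at the reactant end of the path; one level serves throughout, B3LYP-D3(BJ)/def2-SVP, for geometries and harmonic frequencies too; free energies are for an ideal gas at 1 atm, 298.15 K; in this class one molecule passes through the saddle point. To reach a free energy of activation the electronic barrier is corrected for zero-point energy, for thermal enthalpy and, through minus the temperature times its change, for entropy. This step's barrier is 91.6 kcal/mol in electronic energy and 86.9 kcal/mol in free energy: a correction of -4.7 kcal/mol. A lone molecule gives up neither its translation nor much of its rotation on the way up, so the entropy term stays small: -1.7 kcal/mol. The class is counted over 32 steps: their median correction is -3.5 kcal/mol, and four in five of them fall between -4.0 kcal/mol and -2.4 kcal/mol; the step told here lies under that range. With only the electronic barrier of a further step in hand: take off 3.5 kcal/mol, keep 1.1 kcal/mol as margin; at least four of five counted steps lay inside. On this step the rule predicts 88.1 kcal/mol, the calculation finds 86.9 kcal/mol, 1.2 kcal/mol away, outside the margin.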